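`Br[C:3]#[N+:9][O-:2].C/[CH:6]=[N:5]/C`

Take the ring of five atoms in which the bonds change, and walk round it with me: O2, N9, C3, N5, C6, and back to O2. Here is the reaction as drawn: `Br[C:3]#[N+:9][O-:2].C/[CH:6]=[N:5]/C>>C[C@@H:6]1[O:2][N:9]=[C:3](Br)[N:5]1C`. You have two molecules on the left. In `[O-:2][N+:9]#[C:3]Br`, C3 carries the bromine and a triple bond to N9; N9 holds a formal positive charge and is bonded to O2, which holds a formal negative charge. In `C/[CH:6]=[N:5]/C`, C6 and N5 share a double bond, and each of these two atoms carries a methyl group. C6 also carries a hydrogen. The step drawn here, read from left to right, is a 1,3-dipolar cycloaddition of a nitrile oxide to an imine.

Now count what has to change. Two bonds form, C3-N5 and O2-C6, so the chain of O2, N9 and C3 closes onto the pair N5 and C6, and you get a ring. Look at the right side of the drawing. C3 and N9 share a double bond there, N5 and C6 share a single bond, and C3 still carries the bromine.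

You need two conventions for the numbers. Barriers are counted from the complex of the two partners; unless something else is named they are given in electronic energy, in the gas phase, at B3LYP-D3(BJ)/def2-SVP. Charges are IAO charges and bond orders are Wiberg bond orders in the IAO basis.

The path runs in two stages through a single transition state, with no minimum between them. Where on the path does the transition state lie? The transition state lies at 19% of the stretch of the path in which the bonds change. And how far have the two forming bonds come there? The two forming bonds have made 20% of their change in bond order at the transition state, on average: by that measure (under 40% early, over 60% late) it is early; where it lies on the way, in per cent of the stretch, is another measure.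

How high is the climb? The calculation gives a 10.8 kcal/mol barrier in electronic energy above the complex of the two partners at B3LYP-D3(BJ)/def2-SVP in the gas phase. Beside it stands a 13.6 kcal/mol barrier in electronic energy above the complex of the two partners at ωB97M-V/def2-TZVP//B3LYP-D3(BJ)/def2-SVP in the gas phase.

Now follow the path onward, and keep your eye on N5 and C3, and on O2 and C6: 26% into the stretch of the path in which the bonds change, the electronic energy at B3LYP-D3(BJ)/def2-SVP in the gas phase stands at 9.8 kcal/mol above the complex of the two partners; C3-N5 is 1.92 Å long (bond order 0.46), O2-C6 is 2.51 Å long (0.18). Then read the same two pairs of atoms again, this time with O2 and C6 in the centre of your attention: 99% into that stretch the energy stands at -36.3 kcal/mol; C3-N5 is 1.41 Å long (bond order 1.06), O2-C6 is 1.45 Å long (0.91).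

Note that the point at 99% of that stretch is not the path's end: its energy stands 4.4 kcal/mol above the minimum at the product end of the path. For the whole step the calculation finds a -40.7 kcal/mol reaction energy in electronic energy between the minima at the two ends of the path at B3LYP-D3(BJ)/def2-SVP in the gas phase.

So what about the two new bonds: do C3-N5 and O2-C6 change together, or one after the other? Along the path O2-C6 lags behind C3-N5. On the scale of the path, C3-N5 is half changed at 30% of the stretch of the path in which the bonds change, and O2-C6 is half changed at 64% of that stretch.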